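A: What could the forecaster see? The drawn reactant `C[C:8](=O)[CH2:2]O[C:9](=O)[OH:1]`, the two drawn products `O=[C:9]1O[CH2:2]1` and `C[C:8](=O)[OH:1]`, the list of bonds that change, the level and the medium. It saw no number of the calculation.

B: Then read the drawing for me.

A: C2 is a methylene carbon bonded to C8, which bears a methyl group and a carbonyl oxygen. C2 is also bonded to an oxygen that is bonded to C9. C9 bears a carbonyl oxygen and the hydroxyl oxygen O1. Between reactant and products C2-C9 forms and C8-O1 forms. C2-C8 breaks and C9-O1 breaks. The reacting atoms form a ring of four atoms at the saddle point.

B: How did the forecaster reason toward a barrier?

A: The forecaster pictured a four-centre exchange of a carbon-carbon bond against a carbon-oxygen bond. It reasoned that the two carbonyl groups could give the changing bonds little support. It thought that a carbon atom migrating with poor orbital overlap should be costly, and that building the small ring should add to the cost.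

B: And the look of the transition state?

A: The forecaster judged acetic acid to be comfortable and the small cyclic product to be costly. It concluded that the step should be uphill, so the saddle point was expected to look like the products. The breaking carbon-carbon bond was expected to be well stretched. The forming carbon-carbon bond was expected to be fairly short already, a little shorter than the breaking one.

B: Now the calculation. Geometry to begin with?

A: The saddle point shows lengths of 1.67 Å for C2-C9 and 1.84 Å for C8-O1 and 2.34 Å for C2-C8 and 1.55 Å for C9-O1 at the transition state.

B: What do you mean by bond order?

A: A word on terms: by bond order is meant the Wiberg bond order in the IAO basis, by charge the IAO charge, at B3LYP-D3(BJ)/def2-SVP on the data set's geometries. On how far the two carbon-carbon bonds have changed: C2-C8 has made 78% of its change in bond order at the transition state, and C2-C9 has made 61% of its change in bond order. On the two carbon-oxygen bonds: C8-O1 has made 37% of its change in bond order, and C9-O1 has made 38% of its change in bond order. Over the set, the four forming and breaking bonds have made 53% of their change in bond order on average.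

B: Which conventions hold for the energies?

A: For what comes next, the level is B3LYP-D3/TZVP in the gas phase and the energies are given in electronic energy, unless something else is named; a barrier is counted from the reactant as the data set optimised it on its own. The RGD1 data set gives the energies, at B3LYP-D3/TZVP; ours, on the set's geometries, are the bond orders and charges, at B3LYP-D3(BJ)/def2-SVP; the set assigned the saddle point to this reaction with a trained classifier, and it reports no path followed from it at a DFT level.

B: How high is the climb?

A: The calculation gives a barrier of 97.3 kcal/mol in electronic energy at B3LYP-D3/TZVP in the gas phase (above the reactant as the data set optimised it on its own). Between the two sides it gives a 40.6 kcal/mol reaction energy in electronic energy at B3LYP-D3/TZVP in the gas phase (between the molecules of the two sides, each as the data set optimised it on its own). For the way back it gives a reverse barrier of 56.8 kcal/mol in electronic energy at B3LYP-D3/TZVP in the gas phase (above the separate products, each as the data set optimised it on its own).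

B: Go through the verdicts, item by item.

A: On the barrier: the blind forecast of 69.0 kcal/mol for the barrier in electronic energy at B3LYP-D3/TZVP in the gas phase (above the reactant as the data set optimised it on its own) came out 28.3 kcal/mol too low. On the forming carbon-carbon bond: the blind forecast of 2.02 Å for C2-C9 at the transition state came out 0.35 Å too long. On the breaking carbon-carbon bond: the forecast of 2.12 Å for C2-C8 came out 0.22 Å too short. On the position of the saddle point: the blind forecast that the transition state would be late does not hold: this is a central transition state.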